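Two bonds are at issue in `COc1ccc2c(c1)ccc(c2)-c1cc([N+](=O)[O-])[c:3](c(C(=O)C)c1)[O-:1].[CH2:2](C=C)[Br:8]>>CC(c1cc(cc([c:3]1[O:1][CH2:2]C=C)[N+](=O)[O-])-c1cc2c(cc(OC)cc2)cc1)=O.[Br-:8]`: O1-C2 forms and C2-Br8 breaks. The change drawn is a displacement of halide from an alkyl halide by an aryloxide.

The case rests on a few features of the drawn structures. In the substrate, O1 carries the formal negative charge and is bonded to C3, a ring carbon. The two ring carbons next to C3 bear the acetyl group and the nitro group, and the ring position opposite C3 bears the methoxynaphthyl group. In the allyl bromide, C2 is a methylene carbon bonded to Br8 and to the vinyl group. On the product side, O1 is an ether oxygen bonded to both C3 and C2, and Br8 appears as bromide.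

Several questions are open from these drawings alone. What separations do O1, C2 and Br8 have at the saddle point, and how nearly do the three atoms lie on a line? How much bonding do the two reacting bonds have there? What is the state of the bond between O1 and its ring? Which partner gives electrons to the other? And how high is the barrier?

The carbon-bromine bond of the allyl bromide shows a C2-Br8 distance of 1.97 Å at the start of the path. The saddle point has O1-C2 at 1.91 Å and C2-Br8 at 2.64 Å at the transition state, with an angle O1-C2-Br8 of 165° in the transition state. The new ether bond measures an O1-C2 distance of 1.46 Å at the product end of the path.

Bonding and charge need a definition: the charges and the Wiberg bond orders stem from GFN2-xTB. The saddle point carries a bond order of 0.39 for O1-C2 in the transition structure and a bond order of 0.35 for C2-Br8. The link between O1 and its ring shows a bond order of 1.33 for C3-O1.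

On the direction of electron flow, the substrate has given up charge at the saddle point, and the allyl bromide has taken up charge at the saddle point.

The energy remains to be addressed. A neural network potential named OrbMol v2 supplied both geometries and energies. For this case, values are gas-phase electronic energy, measured from the two partners' complex, except where stated. This step has a barrier of 19.3 kcal/mol. The barrier is that of a single initial conformer. The potential mimics ωB97M-V in def2-TZVPD.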